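Let us start with what sits where in `C/[CH:5]=[S+:2]/[O-:4].CC[C:1]#[C:3]C(=O)OC>>CC[C:1]1=[C:3](C(=O)OC)[C@H:5](C)[S:2][O:4]1`. In the first molecule, C5 carries a methyl group and one hydrogen and is doubly bonded to S2. S2 has a formal positive charge, and O4, bonded to it, has a formal negative charge. In the second molecule, C1 and C3 share a triple bond; C1 carries the ethyl group and C3 carries the ester group.

The step drawn here, read from left to right, is a 1,3-dipolar cycloaddition of a sulfine (a thiocarbonyl oxide) to an alkyne.

Reading across the arrow, C5-C3 forms and O4-C1 forms, which closes a five-membered ring of C1, C3, C5, S2 and O4. C5-S2 drops to a single bond, and C3-C1 is a double bond in the product.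

How high should the climb be? The forecaster reasoned that the ester group should polarize the triple bond and make C1 the electrophilic end. The forecaster expected O4 to reach for C1 and C5 to pair with C3. The forecaster reasoned that the ester group should lower the barrier by stabilizing negative charge developing at C3. The forecaster argued that an alkyne should be a poorer partner than an alkene because the forming ring would have to bend a linear unit. The forecaster judged that the ethyl and methyl groups would add little cost.

For the reaction energy the forecaster expected one pi bond of the alkyne and the pi character of the sulfine to be traded for two new sigma bonds and a ring double bond conjugated with the ester. The forecaster expected the weak sulfur-oxygen single bond of the ring and the lost stabilization of the sulfine to temper that gain. The forecaster concluded that the step should release energy on balance.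

Before we write an energy on the board, we need one convention: the level is ωB97M-V/def2-TZVP//B3LYP-D3(BJ)/def2-SVP in the gas phase and the energies are given in electronic energy, unless something else is named; a barrier is counted from the separated molecules. For this saddle point the calculation finds a barrier in electronic energy above the separated molecules at ωB97M-V/def2-TZVP//B3LYP-D3(BJ)/def2-SVP in the gas phase that comes to 15.5 kcal/mol. The blind forecast of 17.0 kcal/mol for the barrier in electronic energy above the separated molecules at ωB97M-V/def2-TZVP//B3LYP-D3(BJ)/def2-SVP in the gas phase lies 1.5 kcal/mol over the calculated value and counts as a hit.

Now we keep the geometries and change the method. Side by side, the barrier in electronic energy above the separated molecules in the gas phase, always with the saddle point and the minima on both sides as optimised at B3LYP-D3(BJ)/def2-SVP, comes to 5.4 kcal/mol at B3LYP-D3(BJ)/def2-SVP, 13.7 kcal/mol at B3LYP-D3(BJ)/def2-TZVP, 16.2 kcal/mol at M06-2X/def2-TZVP, 18.9 kcal/mol at ωB97X-D/def2-TZVP and 15.5 kcal/mol at ωB97M-V/def2-TZVP. We can set three of these against the geometry's own level. Going from B3LYP-D3(BJ)/def2-SVP to B3LYP-D3(BJ)/def2-TZVP//B3LYP-D3(BJ)/def2-SVP, in electronic energy in the gas phase, raises the barrier, counted from the separated molecules, by 8.3 kcal/mol. Next, going from B3LYP-D3(BJ)/def2-SVP to M06-2X/def2-TZVP//B3LYP-D3(BJ)/def2-SVP, in electronic energy in the gas phase, raises the barrier, counted from the separated molecules, by 10.8 kcal/mol. Then going from B3LYP-D3(BJ)/def2-SVP to ωB97X-D/def2-TZVP//B3LYP-D3(BJ)/def2-SVP, in electronic energy in the gas phase, raises the barrier, counted from the separated molecules, by 13.5 kcal/mol.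

Last we bring in continuum surroundings. Going from the gas phase to a conductor-like polarizable continuum model of acetonitrile at B3LYP-D3(BJ)/def2-SVP, in electronic energy, raises the barrier, counted from the separated molecules, by 4.4 kcal/mol. Beside that, going from the gas phase to the SMD (solvation model based on density) continuum model of acetonitrile at B3LYP-D3(BJ)/def2-SVP, in electronic energy, raises the barrier, counted from the separated molecules, by 4.3 kcal/mol. For the other solvent, going from the gas phase to a conductor-like polarizable continuum model of toluene at B3LYP-D3(BJ)/def2-SVP, in electronic energy, raises the barrier, counted from the separated molecules, by 2.3 kcal/mol. Beside that, going from the gas phase to the SMD (solvation model based on density) continuum model of toluene at B3LYP-D3(BJ)/def2-SVP, in electronic energy, raises the barrier, counted from the separated molecules, by 2.8 kcal/mol.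

Where does the step lead? The path ends with a reaction energy in electronic energy between the minima at the two ends of the path at ωB97M-V/def2-TZVP//B3LYP-D3(BJ)/def2-SVP in the gas phase that comes to -52.0 kcal/mol. The same path also carries a reaction energy in electronic energy between the minima at the two ends of the path at B3LYP-D3(BJ)/def2-SVP in the gas phase that comes to -61.6 kcal/mol. We also note a reaction energy in electronic energy between the separate, relaxed molecules of the two sides at ωB97M-V/def2-TZVP//B3LYP-D3(BJ)/def2-SVP in the gas phase that comes to -61.0 kcal/mol. The blind forecast of -32.0 kcal/mol for the reaction energy in electronic energy between the separate, relaxed molecules of the two sides at ωB97M-V/def2-TZVP//B3LYP-D3(BJ)/def2-SVP in the gas phase lies 29.0 kcal/mol over the calculated value.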